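How high is the barrier for this ring to lose sulfur dioxide, and how much does that number depend on the level of theory?

Let us start with the bonds, and with the molecule itself: `C[C:2]1=[C:3](c2ccccc2Cl)[CH2:7][S:5](=O)(=O)[CH2:8]1`. Sulfur S5 stands in a five-membered ring, joined to C7 on one side and to C8 on the other. Both of those links go: C7-S5 breaks and C8-S5 breaks. No pair of atoms gains a bond it lacked. The rest is a reshuffling among the carbons: C7-C3 rises to a double bond, C2-C8 rises to a double bond, and C3-C2 drops to a single bond. What leaves is sulfur dioxide, `O=S=O`, and what stays behind is the diene `[CH2:8]=[C:2](C)[C:3](=[CH2:7])c1ccccc1Cl`, still carrying its methyl group on C2 and its chlorophenyl ring on C3.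

The saddle point and the minima on both sides were optimised at B3LYP-D3(BJ)/def2-SVP, and every other level you will meet here is a single point on those geometries. That leaves two questions open. How high is the barrier at the geometry's own level? And what do the other levels give for this same saddle point, and by how much does each differ?

Barriers are counted from the reactant at its lowest located minimum; unless something else is named they are given in electronic energy, in the gas phase, at B3LYP-D3(BJ)/def2-SVP. The calculation arrives at a barrier in electronic energy above the reactant at its lowest located minimum at B3LYP-D3(BJ)/def2-SVP in the gas phase that comes to 19.9 kcal/mol. For the step as a whole it has a reaction energy in electronic energy between the separate, relaxed molecules of the two sides at B3LYP-D3(BJ)/def2-SVP in the gas phase that comes to 11.0 kcal/mol.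

Now let us go through the other levels, one change at a time. Keep the basis set and take away the dispersion term. That leaves a barrier in electronic energy above the reactant at its lowest located minimum at B3LYP/def2-SVP//B3LYP-D3(BJ)/def2-SVP in the gas phase that comes to 21.0 kcal/mol. Across the whole step stands a reaction energy in electronic energy between the separate, relaxed molecules of the two sides at B3LYP/def2-SVP//B3LYP-D3(BJ)/def2-SVP in the gas phase that comes to 4.7 kcal/mol. At B3LYP-D3(BJ)/def2-SVP, in electronic energy, the D3(BJ) dispersion term lowers the barrier, counted from the reactant at its lowest located minimum, by 1.2 kcal/mol.

Next, keep the dispersion term and exchange the basis set. The step then has a barrier in electronic energy above the reactant at its lowest located minimum at B3LYP-D3(BJ)/def2-TZVP//B3LYP-D3(BJ)/def2-SVP in the gas phase that comes to 26.6 kcal/mol. Beside it stands a reaction energy in electronic energy between the separate, relaxed molecules of the two sides at B3LYP-D3(BJ)/def2-TZVP//B3LYP-D3(BJ)/def2-SVP in the gas phase that comes to 16.0 kcal/mol. Set against B3LYP-D3(BJ)/def2-SVP, B3LYP-D3(BJ)/def2-TZVP//B3LYP-D3(BJ)/def2-SVP raises the barrier, counted from the reactant at its lowest located minimum, by 6.7 kcal/mol, both in electronic energy in the gas phase.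

The last two levels exchange the functional, and we take the basis set of the geometry's own level to begin with. Here you find a barrier in electronic energy above the reactant at its lowest located minimum at ωB97X-D/def2-SVP//B3LYP-D3(BJ)/def2-SVP in the gas phase that comes to 29.2 kcal/mol. With it comes a reaction energy in electronic energy between the separate, relaxed molecules of the two sides at ωB97X-D/def2-SVP//B3LYP-D3(BJ)/def2-SVP in the gas phase that comes to 15.5 kcal/mol. Set against B3LYP-D3(BJ)/def2-SVP, ωB97X-D/def2-SVP//B3LYP-D3(BJ)/def2-SVP raises the barrier, counted from the reactant at its lowest located minimum, by 9.3 kcal/mol, both in electronic energy in the gas phase.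

One level remains, with the same functional on another basis set. It brings a barrier in electronic energy above the reactant at its lowest located minimum at ωB97X-D/6-311+G(d,p)//B3LYP-D3(BJ)/def2-SVP in the gas phase that comes to 30.9 kcal/mol. Next to that stands a reaction energy in electronic energy between the separate, relaxed molecules of the two sides at ωB97X-D/6-311+G(d,p)//B3LYP-D3(BJ)/def2-SVP in the gas phase that comes to 15.7 kcal/mol. Set against B3LYP-D3(BJ)/def2-SVP, ωB97X-D/6-311+G(d,p)//B3LYP-D3(BJ)/def2-SVP raises the barrier, counted from the reactant at its lowest located minimum, by 11.0 kcal/mol, both in electronic energy in the gas phase.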